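Which bonds have to be made and broken to carry `COC(=O)[C:6](/[CH:5]=[N:9]/c1cccc(F)c1)=[N+:8]=[N-:3]>>COC(=O)[c:6]1[cH:5][n:9](-c2cccc(F)c2)[n:3][n:8]1` from left to right, and how high is the barrier of this step?

As drawn, from left to right, this step is a ring closure of an alpha-diazoimine to a 1,2,3-triazole.

N9-N3 is the one bond that has to be made, and the drawings show no bond that has to be broken outright. The other bonds concerned are C5-C6, N9-C5, C6-N8 and N8-N3, and each of these joins atoms that are bonded on both sides of the arrow.

In the reactant, the five reacting atoms form an open chain, in the order N3, N8, C6, C5, N9. N3 is the terminal nitrogen of the diazo group and carries a formal negative charge. N8 carries a formal positive charge and is doubly bonded to C6. Besides N8 and C5, C6 bears the methyl ester group. C5 bears one hydrogen and is doubly bonded to N9, the imine nitrogen, and N9 bears a meta-fluorophenyl group. The ester group and the aryl ring hold none of the bonds that change.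

N9-N3 joins the two ends of the chain, so a five-membered ring closes. C5-C6, drawn as a single bond in the reactant, gains double-bond character. N9-C5 starts as the imine double bond, and C6-N8 and N8-N3 as the double bonds of the diazo group, and all three end as aromatic ring bonds. The new ring of the product carries no formal charges. In it, N9 bears the aryl group, C5 its hydrogen and C6 the ester group.

Gas phase, electronic energies, barriers from the reactant at its lowest located minimum; the geometries come from B3LYP-D3(BJ)/def2-SVP.

7.4 kcal/mol at B3LYP-D3(BJ)/def2-SVP, 8.4 kcal/mol at B3LYP-D3(BJ)/def2-TZVP: this step's barrier moves by +1.0 kcal/mol between the two.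

In its class, 65 steps computed alike, the same change comes to +1.0 kcal/mol in the median and to between +0.4 kcal/mol and +1.3 kcal/mol in eight of ten: this step lies inside that span.

The barrier at B3LYP-D3(BJ)/def2-SVP with the class's median added came within 0.6 kcal/mol of the barrier at B3LYP-D3(BJ)/def2-TZVP in eight of ten or more of these steps: allow for as much on a next step of the class.

For this step the sum is 8.4 kcal/mol and the barrier at B3LYP-D3(BJ)/def2-TZVP 8.4 kcal/mol: 0.0 kcal/mol apart, within the allowance; taken as it is, the barrier at B3LYP-D3(BJ)/def2-SVP misses that at B3LYP-D3(BJ)/def2-TZVP by 1.0 kcal/mol; this step is one of the 65 steps counted.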